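Let us begin with the bonds that have to be made and broken in `[CH:6]#[N+:3][NH-:7].FC(F)(F)c1ccc([C:2]#[CH:8])cc1>>FC(F)(F)c1ccc(-[c:2]2[cH:6][n:3][nH:7][cH:8]2)cc1`: two bonds form, C6-C2 and N7-C8, and none breaks outright. What are the partners? `[CH:6]#[N+:3][NH-:7]` is a chain of three atoms: C6, N3 and N7. C6 carries one hydrogen and is triple-bonded to N3, N3 bears a formal positive charge, and N7 carries one hydrogen and a formal negative charge. The two ends of that chain, C6 and N7, are the atoms that take up the new bonds. The other partner, `[CH:8]#[C:2]c1ccc(C(F)(F)F)cc1`, is an alkyne: C2 and C8 are joined by a triple bond, C8 is the terminal carbon with its hydrogen, and C2 carries an aryl ring. On that ring the trifluoromethyl group stands para to C2.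

Which end goes to which? Read it off the product, `FC(F)(F)c1ccc(-[c:2]2[cH:6][n:3][nH:7][cH:8]2)cc1`: C6 bonds to C2, the carbon with the aryl ring, and N7 bonds to C8, the terminal carbon. Now walk round the new ring: C2, C6, N3, N7, C8 and back to C2. You have counted five atoms, and the product is a pyrazole. Look at where the aryl ring ends up. C2 has carbon neighbours on both sides, C6 and C8, so it touches neither nitrogen.

And the hydrogens? C6, N7 and C8 each keep the hydrogen they came with, so none has to migrate. The formal charges on N3 and N7 are gone, and the product is neutral as drawn. The aryl ring and the trifluoromethyl group are spectators: no bond of theirs changes. At the saddle point, the reacting atoms form a ring of five atoms. How high is the pass to that ring?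

No structure was relaxed in a solvent: each number there rests on single points at the gas-phase geometries and is set against the gas phase; energies are electronic, at B3LYP-D3(BJ)/def2-SVP, the barrier counted from the complex of the two partners; 0.5 kcal/mol or less counts as about the same.

For this saddle point the calculation finds a barrier of 11.0 kcal/mol in the gas phase.

For acetonitrile, the conductor-like model raises the barrier by 0.5 kcal/mol; SMD raises it by 0.3 kcal/mol: both count as about the same as in the gas phase.

For toluene, the conductor-like model raises the barrier by 0.3 kcal/mol; SMD raises it by 0.2 kcal/mol: both count as about the same as in the gas phase.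

Acetonitrile and toluene leave the barrier about where the other does, 0.2 kcal/mol apart, both in the conductor-like model.

By charge is meant the IAO charge.

The labelled atoms are C6, N3 and N7 of the chain and C2 and C8 of the alkyne, and the bonds that change at them are C6-C2 and N7-C8, which form, and C6-N3, C2-C8 and N3-N7, which change their order.

At the transition state the labelled atoms bear 0.19 e less charge, signs aside, than at the reactant end of the path.

In every 100 steps computed alike whose labelled atoms bear over 0.10 e less charge, signs aside, at the transition state, acetonitrile in the conductor-like model lowers the barrier in 31, raises it in 33 and leaves it about the same in 36: this step belongs to the 36 with about the same barrier; in SMD acetonitrile leaves this step's barrier about the same.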